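In `[CH:7]#[N+:2][NH-:1].C[C:4](C)=[CH2:8]>>C[C:4]1(C)[CH:7]=[N:2][NH:1][CH2:8]1` the bonds to be made are C7-C4 and N1-C8, and as drawn no bond has to be broken outright. The step drawn here, read from left to right, is a 1,3-dipolar cycloaddition of a nitrile imine to an alkene.

The nitrile imine `[CH:7]#[N+:2][NH-:1]` is a chain of three heavy atoms that carries nothing but hydrogen. C7 bears one hydrogen and is joined to N2 by a triple bond. N2 bears no hydrogen and holds the formal positive charge. N1, at the other end of the chain, bears one hydrogen and holds the formal negative charge. The plus and the minus stand on neighbouring atoms, and the molecule as a whole has no net charge.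

The alkene `[CH2:8]=[C:4](C)C` has its double bond between C4 and C8. C4 bears two methyl groups, and C8 is a methylene end with two hydrogens. The two molecules join end to end: C7 bonds to C4, the carbon with the methyl groups, and N1 bonds to C8, the methylene end. C4-C8 drops to a single bond, and C7-N2 drops to a double bond.

New in the product `C[C:4]1(C)[CH:7]=[N:2][NH:1][CH2:8]1` is a ring of five atoms, made up of the three atoms of the chain and the two atoms of the alkene, and it carries no formal charges. C4 now bears two methyl groups and two ring carbons, and no hydrogen. C7 bears its hydrogen and has its double bond to N2, while N1 bears its hydrogen and has its new bond to the methylene carbon. No hydrogen changes place in this step.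

Both barriers are electronic energies in the gas phase, counted from the separated molecules, on geometries from B3LYP-D3(BJ)/def2-SVP. At B3LYP-D3(BJ)/def2-SVP this step's barrier is 8.5 kcal/mol, at B3LYP-D3(BJ)/def2-TZVP 10.6 kcal/mol: a move by +2.1 kcal/mol. Its class, 173 steps computed alike, has a median of +2.6 kcal/mol for that change, with eight of ten from +2.1 kcal/mol to +3.9 kcal/mol: this step lies at the lower edge of that span. In eight of ten or more of these steps the class's median, added to the barrier at B3LYP-D3(BJ)/def2-SVP, gave the barrier at B3LYP-D3(BJ)/def2-TZVP to within 1.3 kcal/mol: on a next step of the class computed alike allow for that much. Tried on this step: 11.1 kcal/mol expected, 10.6 kcal/mol found at B3LYP-D3(BJ)/def2-TZVP: off by 0.5 kcal/mol, inside the allowance.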